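I start with what is drawn. The diene is `[CH2:2]=[CH:4]/[CH:3]=[CH:1]/c1cccs1`. Its four reacting carbons run C1, C3, C4, C2. C1 carries the thiophene ring, and C2 is a plain methylene end. The partner is `[CH2:5]=[CH:7]C=O`. Here C7 carries the aldehyde group, and C5 is the methylene end.

Now I read the product, `O=C[C@@H:7]1[CH2:2][CH:4]=[CH:3][C@@H:1](c2cccs2)[CH2:5]1`. C2-C7 forms. C1-C5 forms. C4-C3 rises to a double bond. C2-C4 drops to a single bond, C3-C1 drops to a single bond, and C7-C5 drops to a single bond. The thiophene-bearing carbon is joined to the methylene end of the partner, and the aldehyde-bearing carbon to the methylene end of the diene. At the saddle point the reacting atoms form a ring of six atoms, the diene is s-cis, and the approach is exo.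

That settles the step. What is open? How high is the barrier? From where is it counted? What do other levels give on the same geometries?

I fix the convention before any number: barriers are counted from the separated molecules; unless something else is named they are given in electronic energy, in the gas phase, at ωB97M-V/def2-TZVP//B3LYP-D3(BJ)/def2-SVP.

For this saddle point the calculation gives a 17.9 kcal/mol barrier in electronic energy above the separated molecules at ωB97M-V/def2-TZVP//B3LYP-D3(BJ)/def2-SVP in the gas phase.

Next I move the starting point. The two partners can form a complex ahead of the saddle point. Counting from there, I find an 18.3 kcal/mol barrier in electronic energy above the complex of the two partners at ωB97M-V/def2-TZVP//B3LYP-D3(BJ)/def2-SVP in the gas phase.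

How far apart do the two zeros lie at the geometry's own level? There, counted from the complex of the two partners the barrier in electronic energy at B3LYP-D3(BJ)/def2-SVP in the gas phase is 2.8 kcal/mol higher than counted from the separated molecules. The depth of the complex is no sharp number here: in a double-zeta basis close partners borrow each other's basis functions, and that lowers both the complex and the transition state by a few kcal/mol against the separated molecules.

Now I keep the geometries and go through the levels. Side by side, on the geometries optimised at B3LYP-D3(BJ)/def2-SVP, the saddle point's and those of the minima on both sides, the barrier in electronic energy above the separated molecules in the gas phase comes to 12.2 kcal/mol at B3LYP-D3(BJ)/def2-SVP, 13.8 kcal/mol at M06-2X/6-31G(d), 17.3 kcal/mol at M06-2X/def2-TZVP, 17.6 kcal/mol at ωB97X-D/6-311+G(d,p) and 17.9 kcal/mol at ωB97M-V/def2-TZVP.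

Then I take each shift against the geometry's own level, one at a time. To begin, in electronic energy in the gas phase, the change from B3LYP-D3(BJ)/def2-SVP to M06-2X/6-31G(d)//B3LYP-D3(BJ)/def2-SVP raises the barrier, counted from the separated molecules, by 1.5 kcal/mol. Next, in electronic energy in the gas phase, the change from B3LYP-D3(BJ)/def2-SVP to M06-2X/def2-TZVP//B3LYP-D3(BJ)/def2-SVP raises the barrier, counted from the separated molecules, by 5.0 kcal/mol. To close, in electronic energy in the gas phase, the change from B3LYP-D3(BJ)/def2-SVP to ωB97X-D/6-311+G(d,p)//B3LYP-D3(BJ)/def2-SVP raises the barrier, counted from the separated molecules, by 5.4 kcal/mol.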